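`COC(OC)[C:6]#[N+:7][CH-:5][C:1](C)=[C:4](C)[CH3:3]`

The reactant carries a carbon with two methoxy groups, and that carbon is bonded to C6. C6 is triply bonded to N7, which bears the formal positive charge. The other neighbour of N7 is C5, which holds one hydrogen and the formal negative charge. C5 is joined to C1, and C1 holds a methyl group and a double bond to C4. C4 in turn holds two methyl groups as drawn: one is a plain spectator, and the other is C3, one of whose hydrogens is named H3. The chain from C3 to C6 runs through C4, C1, C5 and N7.

The step as drawn is `COC(OC)[C:6]#[N+:7][CH-:5][C:1](C)=[C:4](C)[CH3:3]>>COC(OC)/[CH:6]=[N:7]/[CH:5]=[C:1](/C)[C:4](C)=[CH2:3]`.

As drawn, from left to right, this step is a [1,6] shift of hydrogen from a methyl group, cis to the dipole on the far carbon of the vinyl group, to the nitrile carbon of a C-vinyl nitrile ylide, giving a 2-azatriene.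

H3-C6 forms and H3-C3 breaks. C3-C4 rises to a double bond, C1-C5 rises to a double bond, and C4-C1 drops to a single bond. In the drawn product the chain has double bonds between C6 and N7, between C5 and C1, and between C4 and C3, and no formal charge remains on N7 or C5. C6 now holds the former H3 next to the carbon with the two methoxy groups, and C3 has become a methylene end.

For all that comes now, unless something else is named, barriers are counted from the minimum at the reactant end of the path and given in electronic energy, in the gas phase, at B3LYP-D3(BJ)/def2-SVP. For the bonds, by bond order is meant the Wiberg bond order in the IAO basis. The path runs in one stage.

How far does H3 stand from C3 and from C6 near the start of the stretch in which the bonds change? 2% of the way along the stretch of the path in which the bonds change, the electronic energy at B3LYP-D3(BJ)/def2-SVP in the gas phase lies 5.8 kcal/mol above the minimum at the reactant end of the path; H3-C6 measures 2.06 Å (bond order 0.05), H3-C3 measures 1.12 Å (0.88).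

Where on the path does the transition state lie? The transition state lies at 53% of the stretch of the path in which the bonds change.

How high does it stand? The saddle point carries an 11.1 kcal/mol barrier in electronic energy above the minimum at the reactant end of the path at B3LYP-D3(BJ)/def2-SVP in the gas phase. Beside it stands a 14.5 kcal/mol barrier in electronic energy above the minimum at the reactant end of the path at ωB97M-V/def2-TZVP//B3LYP-D3(BJ)/def2-SVP in the gas phase.

How far have the bond changes come at this transition state? Judged by how far the bond changes have come at the transition state, 41% on average (under 40% early, over 60% late), the transition state is central; the per cent of the stretch says where it lies on the way, which is another measure.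

What are the distances from H3 to C3 and to C6 near the close of the stretch? 99% of the way along the stretch of the path in which the bonds change, the electronic energy at B3LYP-D3(BJ)/def2-SVP in the gas phase lies 4.4 kcal/mol below the minimum at the reactant end of the path; H3-C6 measures 1.10 Å (bond order 0.87), H3-C3 measures 2.00 Å (0.04).

The path goes on beyond the point at 99% of that stretch: the energy there is still 15.3 kcal/mol above the minimum at the product end of the path. The step as a whole comes out with a reaction energy of -19.7 kcal/mol in electronic energy between the minima at the two ends of the path at B3LYP-D3(BJ)/def2-SVP in the gas phase.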